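A: Look at what sits on the reacting atoms in `c1(-c2cc(c(O)cc2)[CH:3]=[O:9])c(c2c(O)cc(O)cc2oc1)=O.C1COC[CH:2]=[C:8]1[N:5]1[C@@H](CCC1)[C:10](=O)[OH:4]>>c1(-c2ccc(O)c(c2)[C@@H:3]([C@H:2]2COCC/[C:8]2=[N+:5]2\CCC[C@H]2[C:10](=O)[O-:4])[OH:9])coc2cc(cc(O)c2c1=O)O`. C3 is an aldehyde carbon on a benzene ring, and a hydroxyl group stands on the neighbouring ring carbon. C2 is an alkene carbon bonded to C8, and C8 carries N5 of the proline ring. The carboxylic acid, with O4 and H4, stands on the ring carbon next to N5. The ring that holds the alkene has six members, one of them oxygen.

B: And what the drawing demands?

A: C3-C2 forms, O9-H4 forms, and H4-O4 breaks. The product carries a positive charge on N5 and a negative charge on O4. The step is an addition of a proline enamine to an aldehyde.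

B: What would one expect from the structures alone?

A: The forecaster pictured one cyclic event, with C2 attacking C3 while H4 moves from O4 to O9. It reasoned that this internal delivery would remove the cost of separating charge. The forecaster argued that attraction between the two molecules should offset their distortion. It thought that the neighbouring phenol and the conjugated ring would make the aldehyde less electrophilic. The forecaster expected a saddle point above the separated reactants.

B: And the energy of the product?

A: The forecaster thought that the new carbon-carbon sigma bond should favour the product. It reasoned that the gas phase would penalise the separated charges. The forecaster expected a net release of energy.

B: How high is the saddle point?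

A: Gas-phase electronic energy is meant, counted from the separated molecules, save where noted. Behind both energies and geometries stands a neural network potential, OrbMol v2. The step faces a barrier that comes to 7.3 kcal/mol in electronic energy above the separated molecules. On that height: the blind forecast of 7.0 kcal/mol for the barrier in electronic energy above the separate molecules ended up 0.3 kcal/mol too low. The path was followed from a single initial conformer.

B: What does the treatment of low modes after Grimme do?

A: Each vibration counts as something between an oscillator and a free rotor, and the softer the vibration, the closer it comes to the rotor.

B: And the saddle point on that scale?

A: The computation yields a barrier that comes to 22.4 kcal/mol in free energy (low modes treated after Grimme, 298 K, 1 atm) above the isolated molecules. In free energy, the barrier counted from the separate molecules lies 15.1 kcal/mol above its value in electronic energy.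

B: Can the count begin somewhere else?

A: Counting from the complex of both partners instead of the separated molecules puts 13.7 kcal/mol on the electronic barrier. The step there shows a barrier that comes to 21.0 kcal/mol in electronic energy above the partners' complex. Beside it stands a barrier that comes to 21.0 kcal/mol in free energy above the complex of both partners.

B: Where does the step lead?

A: This step has a -6.4 kcal/mol reaction energy in electronic energy between the separated, relaxed molecules of the two sides. The blind forecast of -6.0 kcal/mol for the reaction energy in electronic energy between the isolated, relaxed molecules of the two sides ended up 0.4 kcal/mol too high. It also has a 7.2 kcal/mol reaction energy in electronic energy between the minima at either end (counted from the reactants' complex, not from the isolated molecules). The potential was fitted to ωB97M-V/def2-TZVPD. One shift fitted to DFT on like steps lowered the energy of the saddle point by three tenths of a kcal/mol. The electronic energies include no zero-point energy, while a hydrogen moves in this step.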